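Question: follow the reaction `C[CH:6]=[O:5].N[C:7]1([OH:3])C[CH2:9]1>>C[CH:6]([OH:5])[CH2:9]C[C:7](N)=[O:3]` along its computed path and say where the transition state lies, what its barrier is, and how the changing bonds compare there.

At the reactant end there are two separate molecules. One is `C[CH:6]=[O:5]`, an aldehyde with the carbonyl carbon C6 and the carbonyl oxygen O5. The other is `N[C:7]1([OH:3])C[CH2:9]1`, a ring of three carbon atoms in which C7 carries both an amino group and the hydroxyl group made of O3 and H3, and C9 is one of the two methylene members of the ring. The product `C[CH:6]([OH:5])[CH2:9]C[C:7](N)=[O:3]` is an open chain. Reading one side against the other gives the list of changes. C6-C9 forms, and O5-H3 forms. C9-C7 breaks, which opens the small ring, and O3-H3 breaks. C7-O3 rises to a double bond, and C6-O5 drops to a single bond. The reacting atoms C6, O5, H3, O3, C7 and C9 make up a ring of six atoms at the transition state.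

Three things are open. Where on the path does the transition state lie? How high is it? Does the path run through one stage or through several, and which bonds have come further at the top?

Two conventions are needed for what comes next. For the energies, barriers are counted from the complex of the two partners; unless something else is named they are given in electronic energy, in the gas phase, at B3LYP-D3(BJ)/def2-SVP. For the bonds, by bond order is meant the Wiberg bond order in the IAO basis, by charge the IAO charge.

On the shape of the path, the path has a single stage. As for the place of the top, the transition state lies at 33% of the stretch of the path in which the bonds change. The things to look at in the molecule there are the opening ring bond, the distance between the two carbon atoms that are to be joined, and the place of H3 between its two oxygen atoms: 33% into the stretch of the path in which the bonds change, the electronic energy at B3LYP-D3(BJ)/def2-SVP in the gas phase stands at 19.3 kcal/mol above the complex of the two partners; C6-C9 is 2.33 Å long (bond order 0.34), O5-H3 is 1.47 Å long (0.21), C9-C7 is 1.96 Å long (0.42), O3-H3 is 1.03 Å long (0.64).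

The height of this point is a barrier of 19.3 kcal/mol in electronic energy above the complex of the two partners at B3LYP-D3(BJ)/def2-SVP in the gas phase. On the same geometries, the second level yields a barrier of 24.5 kcal/mol in electronic energy above the complex of the two partners at ωB97M-V/def2-TZVP//B3LYP-D3(BJ)/def2-SVP in the gas phase.

How do the bonds compare at the top? For the ring opening and the hydrogen atom, at the transition state, C9-C7 is further along than O3-H3, and C9-C7 is further along than O5-H3 at the transition state. For the new carbon-carbon bond, at the transition state, C6-C9 is further along than O5-H3. For the two bonds of the hydrogen atom itself, at the transition state, O3-H3 and O5-H3 are about equally far along. Overall, judged by how far the bond changes have come, the transition state is early.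

What remains is the product end of the stretch. The points of interest there are whether H3 has settled on O5, how long the new carbon-carbon bond is, and how wide the gap between the former ring neighbours has become: 98% into the stretch of the path in which the bonds change, the electronic energy at B3LYP-D3(BJ)/def2-SVP in the gas phase stands at 27.5 kcal/mol below the complex of the two partners; C6-C9 is 1.63 Å long (bond order 0.96), O5-H3 is 0.98 Å long (0.76), C9-C7 is 2.31 Å long (0.03), O3-H3 is 1.65 Å long (0.10).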